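Which bonds change in the step `C[SiH:6](C)[O:4]/[CH:5]=[CH:7]\[C:3](C(F)(F)F)=[O:1]>>C[SiH:6](C)[O:1]/[C:3](C(F)(F)F)=[CH:7]\[CH:5]=[O:4]`, and what does the calculation give for its barrier? The bond O1-Si6 has to be made and the bond O4-Si6 has to be broken. As drawn, from left to right, this step is a 1,5-shift of a silyl group between the two oxygens of a silyl enol ether of a 1,3-dicarbonyl compound.

Read along the chain, the reactant runs Si6, O4, C5, C7, C3, O1, and neither molecule holds a ring as drawn. Si6 bears two methyl groups and one hydrogen, and its one bond to oxygen goes to O4. O4 is the enol ether oxygen, joined by single bonds to Si6 and C5. C5 and C7 each bear one hydrogen and share the double bond of the enol ether, with O4 and C3 drawn cis across it. C3 is a ketone carbon: it bears the trifluoromethyl group, and it is joined to C7 by a single bond and to O1 by a double bond. O1 is the carbonyl oxygen and has no other partner.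

Silicon passes from O4 to O1 and keeps its two methyl groups and its hydrogen. Along the chain between the two oxygens, four bonds change as well. C5-O4 rises to a double bond and C7-C5 drops to a single bond, while C3-C7 rises to a double bond and O1-C3 drops to a single bond. In the product, O1 is the new enol ether oxygen on C3, which keeps the trifluoromethyl group, and O1 and C5 are drawn cis across the new double bond. C5, with its hydrogen, is now an aldehyde carbon, and O4 is its carbonyl oxygen.

Geometries from B3LYP-D3(BJ)/def2-SVP; on them electronic energies in the gas phase, barriers from the reactant at its lowest located minimum. This step's barrier is 10.5 kcal/mol at B3LYP/def2-SVP and 10.0 kcal/mol at B3LYP-D3(BJ)/def2-SVP: it moves by -0.5 kcal/mol. In its class, 96 steps computed alike, the same change comes to -0.3 kcal/mol in the median and to between -0.8 kcal/mol and +0.4 kcal/mol in eight of ten: this step lies inside that span. A small median move, -0.3 kcal/mol: what counts on a next step of this class computed alike is the allowance, 0.7 kcal/mol around the barrier at B3LYP/def2-SVP with the median added: it held in eight of ten or more of these steps. For this step too the sum came within the allowance: 10.2 kcal/mol, 0.2 kcal/mol from its barrier at B3LYP-D3(BJ)/def2-SVP; taken as it is, the barrier at B3LYP/def2-SVP misses that at B3LYP-D3(BJ)/def2-SVP by 0.5 kcal/mol; this step is itself among the 96 steps counted.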